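`c1no[cH:6][n:5]1`

Note to self, for when I come back to this one. C6 bears H6 and stands between the ring oxygen and N5. N5 bears no hydrogen at all, and its other ring neighbour is the unlabelled carbon, which has a hydrogen of its own. The molecule has no substituents: hydrogens and ring atoms are all there is. The step as drawn: `c1no[cH:6][n:5]1>>c1n[o+][c-:6][nH:5]1`.

A hydrogen-nitrogen bond forms and a carbon-hydrogen bond breaks: this pattern the step shares with the other members of its class, steps that start from one molecule, all from two public data sets, all recomputed alike. Of a structure only the changing bonds, and which of them have an atom in common, decide on membership; 9 non-hydrogen atoms is the largest member's size.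

The reactant is a neutral five-membered ring of two carbons, two nitrogens and one oxygen, with the oxygen also bonded to the second nitrogen, and that nitrogen to the unlabelled carbon. C6 and N5 are bonded directly to each other, so H6 passes between two adjacent ring atoms. The bond C6-H6 breaks and the bond N5-H6 forms in the same step, with H6 the one atom that changes its partner. What comes out is an isomer of the reactant. New in the product: N5 bears the former H6, and C6 bears no hydrogen and carries a formal negative charge. The ring oxygen, bonded to C6, carries a formal positive charge. These two formal charges stand on adjacent atoms and cancel, and the product is neutral overall.

Electronic energies in the gas phase, barriers from the minimum at the reactant end of the path; both levels on geometries from B3LYP-D3(BJ)/def2-SVP. Between B3LYP/def2-SVP and B3LYP-D3(BJ)/def2-SVP this step's barrier moves by -0.2 kcal/mol: from 77.4 kcal/mol to 77.2 kcal/mol. Of its class 223 steps are computed alike: for them that move has a median of -0.2 kcal/mol, and eight of ten lie between -0.6 kcal/mol and +0.2 kcal/mol: this step lies inside that span. In the median the class hardly moves, by -0.2 kcal/mol: what matters is the allowance; the barrier at B3LYP-D3(BJ)/def2-SVP of a next step computed alike is estimated by its barrier at B3LYP/def2-SVP with the class's median added, give or take 0.4 kcal/mol: of the steps counted, eight of ten or more bear that out. Left as it stands, this step's 77.4 kcal/mol at B3LYP/def2-SVP lies 0.2 kcal/mol from its barrier at B3LYP-D3(BJ)/def2-SVP; the class's median added gives a sum of 77.2 kcal/mol, 0.0 kcal/mol away: within the allowance. This step is one of the 223 steps counted.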